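What sits at the reacting atoms? Read it off the drawing: `O=[N+]([O-])c1cccc(-c2ccc[c:2]([N:4]=[N+:3]=[N-:8])[n:5]2)c1>>O=[N+]([O-])c1cccc(-c2ccc[c:2]3[n:4][n:3][n:8][n:5]23)c1`. As drawn, from left to right, this step is an azide-tetrazole ring closure. On the left you see a pyridine ring, and its nitrogen, N5, is one of the two atoms to be joined. Right beside N5 stands C2, which carries the azide group, a chain of three nitrogens. Take that chain atom by atom. N4 is the nitrogen bonded to C2, N3 is the middle one with the formal positive charge, and N8 is the terminal one with the formal negative charge. What stands on the other side of N5? A ring carbon bearing a phenyl ring, and that phenyl ring has a nitro group meta to the bond between the two rings. Neither C2 nor N5 bears a hydrogen. Which bond forms? N5-N8 closes, joining the end of the azide chain to the pyridine nitrogen. What does that make on the right? You get a five-membered ring of C2, N4, N3, N8 and N5, four nitrogens and one carbon, and it shares C2 and N5 with the six-membered ring. N5 is now bonded to three ring atoms: C2, N8 and the carbon bearing the phenyl ring. C2-N4, drawn as a single bond on the left, gains double-bond character on the right. The formal charges on N3 and N8 are gone from the drawing. All barriers rest on electronic energies from B3LYP-D3(BJ)/def2-SVP; a barrier is counted from the reactant at its lowest located minimum; nothing was optimised in a solvent model: the gas-phase geometries are kept, and the energy in such a model is computed on them as they are. For this step the calculation gives a barrier of 21.4 kcal/mol in the gas phase and of 20.7 kcal/mol in a conductor-like polarizable continuum model of toluene; the shift with the change of medium is -0.7 kcal/mol. In the class as counted, 414 steps, the barrier shifts by a median of -0.6 kcal/mol, in eight of ten steps by -0.9 kcal/mol to -0.2 kcal/mol; this step, itself counted, lies within that span. Where a further step of this class comes in, take 0.6 kcal/mol off its barrier in the gas phase to estimate the one in the conductor-like model of toluene, the margin being 0.4 kcal/mol (so far does the span reach from its median); that margin is on the change of medium alone; at 0.4 kcal/mol the margin is over half of the median's 0.6 kcal/mol: the rule says which way the barrier shifts rather than how far. For the step at hand, 21.4 kcal/mol less 0.6 kcal/mol gives 20.8 kcal/mol; in the conductor-like model of toluene the calculation finds 20.7 kcal/mol; the two lie 0.1 kcal/mol apart, inside the margin; the barrier in the gas phase, left as it is, lies 0.7 kcal/mol from the value computed in the conductor-like model of toluene.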